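`C[C:9]#[N+:8][O-:4].O=C1C=CC(=O)[CH:7]=[C:3]1F`

Start with what hangs on the reacting carbons. C3 carries a fluorine and is bonded to a ring carbonyl carbon. C7 carries a hydrogen and is bonded to the other ring carbonyl carbon. C3 and C7 are the two ends of one ring double bond in `O=C1C=CC(=O)[CH:7]=[C:3]1F`, a benzoquinone with a single fluorine on it. The six-membered ring has its two carbonyl groups para to each other. Its remaining two carbons each carry a hydrogen and share the ring's other double bond.

The partner is acetonitrile oxide, `C[C:9]#[N+:8][O-:4]`. C9 carries a methyl group and is triple-bonded to N8. N8 has the formal plus charge and O4 the formal minus. That makes a three-atom chain with C9 and O4 as its ends, and O4 has no other substituent.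

Now the change, all in one reaction step. The carbon end of the chain attaches to the fluorine-bearing carbon as C9-C3 forms, and the oxygen end attaches to the hydrogen-bearing carbon as O4-C7 forms. C3-C7 drops to a single bond, and C9-N8 goes from triple to double as drawn. At the transition state the reacting atoms form a ring of five atoms.

The product is `C[C:9]1=[N:8][O:4][C@H:7]2C(=O)C=CC(=O)[C@@:3]12F`, with no formal charges left. It is bicyclic: a five-membered ring holding one oxygen and one nitrogen, next to each other, fused to the six-membered ring. The methyl group stays on C9, now a ring carbon. The fluorine stays on C3, a ring-fusion carbon with no hydrogen. C7 is the other ring-fusion carbon and keeps its hydrogen. Both carbonyl groups and the other ring double bond come through as they were.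

As drawn, this reaction is a 1,3-dipolar cycloaddition of a nitrile oxide to an alkene; a card of that class is counted over 54 such reactions that we have computed ourselves, each with a path that joins its two ends; all of them pair a nitrile oxide with a doubly activated cyclic alkene. At ωB97M-V/def2-TZVP//B3LYP-D3(BJ)/def2-SVP in the gas phase, all energies are electronic; a barrier counts from the separated molecules. Eight of ten barriers of the card lie between 5.1 kcal/mol and 12.6 kcal/mol; the median is 7.4 kcal/mol. Tried on its own members, each left out in turn, the median of the others misses the calculated barrier by 2.3 kcal/mol on the mean; 56% of these estimates lie within two kcal/mol. Left out in its turn, this reaction is given 7.3 kcal/mol. The calculation gives a barrier of 12.1 kcal/mol. This barrier lies inside the span in which eight of ten of the card's barriers lie. The estimate came out 4.8 kcal/mol too low, a miss larger than the card's mean error of 2.3 kcal/mol. At the saddle point, C9-C3: between 2.11 Å and 2.24 Å in eight of ten of the card's reactions, 2.17 Å by the card's estimate, 2.09 Å in the calculation; O4-C7: between 2.20 Å and 2.38 Å in eight of ten of the card's reactions, 2.29 Å by the card's estimate, 2.20 Å in the calculation. The saddle point is early, judged by how far the bond changes have come.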